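Which bonds have to be made and which broken in `[CH2:1]=[S+:3][O-:6].C[C:5]#[CH:9]>>C[C:5]1=[CH:9][O:6][S:3][CH2:1]1`? The step drawn here, read from left to right, is a 1,3-dipolar cycloaddition of a sulfine (a thiocarbonyl oxide) to an alkyne. You make two new bonds, C1-C5 and O6-C9, and you break none as drawn. What are the partners? On the left stands the sulfine `[CH2:1]=[S+:3][O-:6]`, with a methylene end C1 double-bonded to S3, a formal plus charge on S3 and a formal minus charge on O6. Beside it stands the alkyne `[CH:9]#[C:5]C`, propyne, with a methyl group on C5 and a hydrogen on the terminal carbon C9. Where does each new bond land? C1-C5 joins the methylene end to the methyl-bearing alkyne carbon, and O6-C9 joins the sulfine oxygen to the hydrogen-bearing one. C1-S3 drops to a single bond, and C5-C9, a triple bond in the alkyne, is a double bond in the product. What stands on the right? One neutral molecule, `CC1=COSC1`, a five-membered ring with sulfur and oxygen as neighbours. A reaction energy here is the product side's energy less the reactant side's, taken between the separate, relaxed molecules of the two sides; throughout this class two molecules become one; everything here is at B3LYP-D3(BJ)/def2-SVP in the gas phase, the geometries and harmonic frequencies too. For this step the calculation gives a reaction energy of -63.5 kcal/mol in electronic energy and of -58.4 kcal/mol with zero-point energy: its correction is +5.1 kcal/mol. Every vibration keeps some energy even at absolute zero, its zero-point energy; one molecule made from two has more vibrations than the two had together. Over 22,029 computed steps of every class in which two molecules become one (up to 28 non-hydrogen atoms), the corrections have their median at +4.5 kcal/mol; +3.4 kcal/mol to +5.6 kcal/mol holds four in five; a step of an unknown class can go by this: add 4.5 kcal/mol to its electronic reaction energy, give or take 1.1 kcal/mol. That margin comes from the classes counted, most of them cycloadditions, and holds less often outside them. Counting this class alone, 679 steps give a median correction of +4.3 kcal/mol, four in five between +3.8 kcal/mol and +4.8 kcal/mol; this step lies over that range. With the class known, add 4.3 kcal/mol to a further step's electronic reaction energy to get the one with zero-point energy, with a margin of 0.5 kcal/mol, as far as that range reaches from the median; the margins told here describe the correction's spread, not the reaction energy's accuracy. For this step the coarser estimate is -59.0 kcal/mol, the computed value -58.4 kcal/mol: 0.6 kcal/mol away, inside the coarser rule's margin of 1.1 kcal/mol. With the class known, -63.5 kcal/mol plus 4.3 kcal/mol comes to -59.2 kcal/mol, which leaves 0.8 kcal/mol to the computed -58.4 kcal/mol, outside the class's margin of 0.5 kcal/mol; here the coarser rule comes nearer. Oxidised sulfur needs a larger basis than def2-SVP. B3LYP-D3(BJ)/def2-SVP puts this step's electronic reaction energy too low: on the same geometries ωB97M-V/def2-TZVP gives -50.1 kcal/mol.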